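The step as drawn is `CC(=O)Oc1ccc([C:8]#[N+:6][S-:9])cc1.Cl[C:7]#[CH:2]>>CC(=O)Oc1ccc(-[c:8]2[n:6][s:9][cH:2][c:7]2Cl)cc1`. On the left, C8 carries an aryl ring with an acetate ester group at the para position and is triply bonded to N6, which bears S9. In the alkyne, C7 bears the chlorine and C2 the hydrogen. The step drawn here, read from left to right, is a 1,3-dipolar cycloaddition of a nitrile sulfide to an alkyne. Two bonds form, C8-C7 and S9-C2. The product holds a five-membered ring of three carbon atoms, one nitrogen and one sulfur.

From the structures alone, the main cost should be the bending of the nearly linear dipole and the linear alkyne into the shape of the ring. The forecaster reasoned that the small partners and a modest frontier-orbital gap would keep the barrier down. The ester group on the aryl ring should matter only slightly to that barrier. For the energy of the whole step, the forecaster reasoned that two weak pi bonds would be traded for two new sigma bonds. It judged the nitrile sulfide to be an energy-rich species. The forecaster expected the new ring to add stabilisation of its own. The reaction should be strongly downhill.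

What follows is electronic energy at ωB97M-V/def2-TZVP on geometries from B3LYP-D3(BJ)/def2-SVP in the gas phase wherever nothing else is named, with each barrier counted from the separated molecules. The climb to the saddle point comes to a barrier of 12.3 kcal/mol in electronic energy above the separated molecules at ωB97M-V/def2-TZVP//B3LYP-D3(BJ)/def2-SVP in the gas phase. On the height of that climb, the blind forecast of 15.0 kcal/mol for the barrier in electronic energy above the separated molecules at ωB97M-V/def2-TZVP//B3LYP-D3(BJ)/def2-SVP in the gas phase was 2.7 kcal/mol too high. A second starting point gives a barrier of 17.9 kcal/mol in electronic energy above the complex of the two partners at ωB97M-V/def2-TZVP//B3LYP-D3(BJ)/def2-SVP in the gas phase.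

Other levels come next. Keeping the structures of the saddle point and of the minima on both sides as B3LYP-D3(BJ)/def2-SVP gave them, the barrier in electronic energy above the separated molecules in the gas phase is 8.5 kcal/mol at B3LYP-D3(BJ)/def2-SVP, 14.5 kcal/mol at M06-2X/def2-TZVP, 8.2 kcal/mol at PBE0-D3(BJ)/def2-SVP, 13.8 kcal/mol at ωB97X-D/6-311+G(d,p) and 12.3 kcal/mol at ωB97M-V/def2-TZVP. Taken one at a time, set against B3LYP-D3(BJ)/def2-SVP, M06-2X/def2-TZVP//B3LYP-D3(BJ)/def2-SVP raises the barrier, counted from the separated molecules, by 6.0 kcal/mol, both in electronic energy in the gas phase. In the same comparison, set against B3LYP-D3(BJ)/def2-SVP, ωB97X-D/6-311+G(d,p)//B3LYP-D3(BJ)/def2-SVP raises the barrier, counted from the separated molecules, by 5.3 kcal/mol, both in electronic energy in the gas phase. Last among these, set against B3LYP-D3(BJ)/def2-SVP, PBE0-D3(BJ)/def2-SVP//B3LYP-D3(BJ)/def2-SVP moves the barrier, counted from the separated molecules, by 0.3 kcal/mol, which counts as about the same, both in electronic energy in the gas phase.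

Four continuum media close the comparison. Going from the gas phase to a conductor-like polarizable continuum model of acetonitrile at B3LYP-D3(BJ)/def2-SVP, in electronic energy, raises the barrier, counted from the separated molecules, by 2.4 kcal/mol, and going from the gas phase to the SMD (solvation model based on density) continuum model of acetonitrile at B3LYP-D3(BJ)/def2-SVP, in electronic energy, raises the barrier, counted from the separated molecules, by 2.2 kcal/mol. Likewise, going from the gas phase to a conductor-like polarizable continuum model of toluene at B3LYP-D3(BJ)/def2-SVP, in electronic energy, raises the barrier, counted from the separated molecules, by 1.2 kcal/mol, and going from the gas phase to the SMD (solvation model based on density) continuum model of toluene at B3LYP-D3(BJ)/def2-SVP, in electronic energy, raises the barrier, counted from the separated molecules, by 1.7 kcal/mol.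

The path ends at the isothiazole ring of the product. The step has a reaction energy of -90.8 kcal/mol in electronic energy between the separate, relaxed molecules of the two sides at ωB97M-V/def2-TZVP//B3LYP-D3(BJ)/def2-SVP in the gas phase. The blind forecast of -72.0 kcal/mol for the reaction energy in electronic energy between the separate, relaxed molecules of the two sides at ωB97M-V/def2-TZVP//B3LYP-D3(BJ)/def2-SVP in the gas phase was 18.8 kcal/mol too high. The path has a reaction energy of -84.7 kcal/mol in electronic energy between the minima at the two ends of the path at ωB97M-V/def2-TZVP//B3LYP-D3(BJ)/def2-SVP in the gas phase. The step shows a reaction energy of -76.5 kcal/mol in electronic energy between the minima at the two ends of the path at B3LYP-D3(BJ)/def2-SVP in the gas phase.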